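In `Cl[C:7]1=[CH:3][CH:9]=[CH:6][CH2:8][CH2:5]1.[CH:10]#[CH:11]>>Cl[c:7]1[cH:3][cH:9][cH:6][cH:8][cH:5]1.[CH2:10]=[CH2:11]` the bonds to account for are H8-C10 and H5-C11, which form, and H8-C8 and C5-H5, which break. The step drawn here, read from left to right, is a transfer of two hydrogens from a cyclohexadiene to an alkyne, drawn as one step. Partner A is `Cl[C:7]1=[CH:3][CH:9]=[CH:6][CH2:8][CH2:5]1`, which bears H5, C3, H8, C5, C6, C7, C8 and C9, and partner B is `[CH:10]#[CH:11]`, which bears C10 and C11. C8 and C5 are bonded to each other, so the two hydrogens leave neighbouring ring carbons, and C5 stands next to C7, the carbon that carries the chlorine. C10 and C11 are the two carbons of the triple bond, and each receives one hydrogen: H8 goes to C10, H5 to C11. What has to be known? Do the two hydrogens travel in one motion, or one at a time? How far has each bond come at the saddle point? What does the step cost, and where does it end?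

The two ring bonds to hydrogen begin as H8-C8 at 1.11 Å at the reactant end of the path and C5-H5 at 1.10 Å. How stretched are they at the saddle point, and how close have the hydrogens come to partner B? The calculation finds lengths of 1.50 Å for H8-C10 and 1.51 Å for H5-C11 and 1.26 Å for H8-C8 and 1.25 Å for C5-H5 at the transition state. Lengths alone leave open how far each bond has come, and a measure of bond change is needed. Charges are IAO charges and bond orders are Wiberg bond orders in the IAO basis, at B3LYP-D3(BJ)/def2-SVP. On average the four forming and breaking bonds stand at 35% of their change in bond order at the transition state, and at the transition state, H8-C10, H5-C11, H8-C8 and C5-H5 are about equally far along. The transition state is early. The carbon skeleton has to adjust too: C8-C5 gains double-bond character, and the triple bond C10-C11 drops to a double bond. The same structure holds C8-C5 with a bond order of 1.11 at the transition state and C10-C11 with a bond order of 2.48.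

Now the question of one motion or two. Along the path H8-C10 and H5-C11 change together, and along the path H8-C8 and C5-H5 change together. The path has a single stage, with a synchronicity of 0.98 at the transition state.

Which way do electrons go? The frontier orbitals come in for a look: the gap from the HOMO of partner A to the LUMO of partner B at B3LYP-D3(BJ)/def2-SVP, 6.9 eV, and the gap from the HOMO of partner B to the LUMO of partner A at B3LYP-D3(BJ)/def2-SVP, 6.9 eV, are about the same. The charges on the two molecules give the direction: partner A has given up 0.10 e of charge at the transition state, and partner B has taken up 0.10 e of charge at the transition state.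

How high is the step? Unless something else is named, barriers are counted from the complex of the two partners and given in electronic energy, in the gas phase, at ωB97M-V/def2-TZVP//B3LYP-D3(BJ)/def2-SVP. The climb comes out as a 36.1 kcal/mol barrier above the complex of the two partners, in electronic energy at ωB97M-V/def2-TZVP//B3LYP-D3(BJ)/def2-SVP in the gas phase. What does it cost to bend each partner into shape? The electronic distortion energy of partner A at B3LYP-D3(BJ)/def2-SVP in the gas phase, 23.9 kcal/mol, is larger than that of partner B, 13.9 kcal/mol. The 23.9 kcal/mol of electronic energy to distort partner A, the 13.9 kcal/mol of electronic energy to distort partner B and the electronic interaction energy of -15.5 kcal/mol between them add up to the barrier of 22.3 kcal/mol in electronic energy above the separated molecules at B3LYP-D3(BJ)/def2-SVP in the gas phase.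

And where does the step end? It ends with a reaction energy of -49.0 kcal/mol between the minima at the two ends of the path, in electronic energy at ωB97M-V/def2-TZVP//B3LYP-D3(BJ)/def2-SVP in the gas phase.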